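Let us put the step on the board: `C[c:5]1nc[cH:3][n:9][n:8]1.Cl[C:7]#[CH:6]>>C[c:5]1nc[cH:3][c:7](Cl)[cH:6]1.[N:9]#[N:8]`.

We start with what sits where. The six-membered ring carries three nitrogen atoms. A methyl group stands on C5 and a hydrogen on C3. N8 is bonded to C5, N9 is bonded to C3, and the two nitrogens are bonded to each other. On the alkyne, C7 carries the chlorine and C6 carries a hydrogen. Reading across the arrow, two bonds form, C5-C6 and C3-C7, and two break, C5-N8 and N9-C3. The two nitrogens leave as dinitrogen, and the two alkyne carbons take their place in a new six-membered ring with one nitrogen. The chlorine ends up on C7, next to C3.

As drawn, from left to right, this step is a Diels-Alder reaction of a triazine or pyridazine with an alkyne in which dinitrogen leaves in the same kinetic step. From the saddle point the path followed at this level leads down to the aromatic ring and dinitrogen and passes the bicyclic adduct's geometry without stopping at a minimum.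

The saddle point and the minima on both sides are optimised at B3LYP-D3(BJ)/def2-SVP, and every other level here is a single point on those geometries. What number does each level give for this one saddle point? How far apart do those numbers lie?

What follows is electronic energy at B3LYP-D3(BJ)/def2-SVP in the gas phase, with each barrier counted from the separated molecules, wherever nothing else is named. We begin with the level that shares its basis set with the geometry's own level: with B3LYP-D3(BJ)/def2-SVP as the reference, B3LYP/def2-SVP//B3LYP-D3(BJ)/def2-SVP gives a barrier, counted from the separated molecules, that is 8.2 kcal/mol higher, in electronic energy in the gas phase. Now we change the functional and keep the basis set: with B3LYP-D3(BJ)/def2-SVP as the reference, ωB97X-D/def2-SVP//B3LYP-D3(BJ)/def2-SVP gives a barrier, counted from the separated molecules, that is 4.3 kcal/mol higher, in electronic energy in the gas phase. Keeping that functional, we change the basis set: with B3LYP-D3(BJ)/def2-SVP as the reference, ωB97X-D/6-311+G(d,p)//B3LYP-D3(BJ)/def2-SVP gives a barrier, counted from the separated molecules, that is 4.7 kcal/mol higher, in electronic energy in the gas phase. A third basis set comes next: with B3LYP-D3(BJ)/def2-SVP as the reference, ωB97X-D/def2-TZVP//B3LYP-D3(BJ)/def2-SVP gives a barrier, counted from the separated molecules, that is 6.8 kcal/mol higher, in electronic energy in the gas phase. Then we turn to one more functional: with B3LYP-D3(BJ)/def2-SVP as the reference, M06-2X/6-311+G(d,p)//B3LYP-D3(BJ)/def2-SVP gives a barrier, counted from the separated molecules, that is 1.6 kcal/mol higher, in electronic energy in the gas phase.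

Now the barriers themselves, in the same order. We start from the reference, which has a 21.2 kcal/mol barrier at B3LYP-D3(BJ)/def2-SVP in the gas phase, in electronic energy, above the separated molecules. Then comes a 29.4 kcal/mol barrier at B3LYP/def2-SVP//B3LYP-D3(BJ)/def2-SVP in the gas phase, in electronic energy, above the separated molecules. The change of functional brings a 25.5 kcal/mol barrier at ωB97X-D/def2-SVP//B3LYP-D3(BJ)/def2-SVP in the gas phase, in electronic energy, above the separated molecules. The next basis set brings a 25.9 kcal/mol barrier at ωB97X-D/6-311+G(d,p)//B3LYP-D3(BJ)/def2-SVP in the gas phase, in electronic energy, above the separated molecules. With the third basis set we read a 28.0 kcal/mol barrier at ωB97X-D/def2-TZVP//B3LYP-D3(BJ)/def2-SVP in the gas phase, in electronic energy, above the separated molecules. The remaining functional gives a 22.8 kcal/mol barrier at M06-2X/6-311+G(d,p)//B3LYP-D3(BJ)/def2-SVP in the gas phase, in electronic energy, above the separated molecules.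

What about the two ends of the path, the separate molecules on each side of the arrow? We take the levels in the same order once more. The reference gives a reaction energy of -105.4 kcal/mol at B3LYP-D3(BJ)/def2-SVP in the gas phase, in electronic energy, between the separate, relaxed molecules of the two sides. Then we have a reaction energy of -102.9 kcal/mol at B3LYP/def2-SVP//B3LYP-D3(BJ)/def2-SVP in the gas phase, in electronic energy, between the separate, relaxed molecules of the two sides. The next two entries are a reaction energy of -107.1 kcal/mol at ωB97X-D/def2-SVP//B3LYP-D3(BJ)/def2-SVP in the gas phase, in electronic energy, between the separate, relaxed molecules of the two sides and a reaction energy of -108.2 kcal/mol at ωB97X-D/6-311+G(d,p)//B3LYP-D3(BJ)/def2-SVP in the gas phase, in electronic energy, between the separate, relaxed molecules of the two sides. After those we write down a reaction energy of -106.8 kcal/mol at ωB97X-D/def2-TZVP//B3LYP-D3(BJ)/def2-SVP in the gas phase, in electronic energy, between the separate, relaxed molecules of the two sides. The board closes with a reaction energy of -108.2 kcal/mol at M06-2X/6-311+G(d,p)//B3LYP-D3(BJ)/def2-SVP in the gas phase, in electronic energy, between the separate, relaxed molecules of the two sides.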